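The reactant end of the path holds two separate molecules, the nitrone `C=[N+]([O-])C1CC1` and the alkene `O=C/C=C/C(F)(F)F`. The step as drawn runs `C1CC1[N+:9](=[CH2:6])[O-:4].O=C/[CH:5]=[CH:1]/C(F)(F)F>>O=C[C@@H:5]1[O:4][N:9](C2CC2)[CH2:6][C@H:1]1C(F)(F)F`.

As drawn, from left to right, this step is a 1,3-dipolar cycloaddition of a nitrone to an alkene.

Read the labels off the structures. In the nitrone, N9 bears the positive formal charge and is bonded to the cyclopropyl ring, to the methylene carbon C6 by a double bond and to O4 by a single bond. O4 bears the negative formal charge. In the alkene, a double bond joins C1 and C5. C1 carries the trifluoromethyl group and C5 carries the formyl group.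

The drawing asks for two new bonds, C6-C1 and O4-C5. C6 is joined to C1 and O4 to C5, so a ring of five atoms closes, running O4, N9, C6, C1, C5. C6-N9 drops to a single bond, and C1-C5 drops to a single bond. In the product, N9 keeps its cyclopropyl ring, C5 its formyl group and C1 its trifluoromethyl group. N9 and O4 carry no formal charge there, and C1 and C5 are both stereocentres as drawn.

For the path itself, unless the sentence names something else, read every energy as electronic energy at B3LYP-D3(BJ)/def2-SVP in the gas phase and every barrier as measured from the complex of the two partners. The bond orders are of Wiberg's kind, in the IAO basis.

The atoms to watch are C6 and C1, and O4 and C5: 3% into the stretch of the path in which the bonds change, the electronic energy at B3LYP-D3(BJ)/def2-SVP in the gas phase stands at 3.1 kcal/mol above the complex of the two partners; C6-C1 is 2.60 Å long (bond order 0.09), O4-C5 is 2.55 Å long (0.07).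

Where does the transition state lie? The transition state comes at 41% of the stretch of the path in which the bonds change. Its shape is exo and s-cis, with the formyl group as the reference group. The climb to it comes out as a barrier of 9.7 kcal/mol above the complex of the two partners, in electronic energy at B3LYP-D3(BJ)/def2-SVP in the gas phase. Beside it stands a barrier of 14.0 kcal/mol above the complex of the two partners, in electronic energy at ωB97M-V/def2-TZVP//B3LYP-D3(BJ)/def2-SVP in the gas phase.

Is this transition state early or late? Early or late is judged here by the bond orders: on average the two forming bonds have come 37% of their way at the transition state (early under 40%, late over 60%), which makes it early; the place on the way, in per cent of the stretch, is a second measure.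

Do C6-C1 and O4-C5 change together or one after the other? Along the path O4-C5 lags behind C6-C1. At the transition state, C6-C1 is further along than O4-C5. In the calculation, C6-C1 is half changed at 41% of the stretch of the path in which the bonds change, and O4-C5 is half changed at 70% of that stretch. The path runs in one stage.

Look again at O4 and C5, and at C6 and C1: 74% into the stretch of the path in which the bonds change, the electronic energy at B3LYP-D3(BJ)/def2-SVP in the gas phase stands at 3.7 kcal/mol above the complex of the two partners; C6-C1 is 1.62 Å long (bond order 0.86), O4-C5 is 2.00 Å long (0.52).

From the point at 74% of that stretch the energy has 17.8 kcal/mol yet to fall to the minimum at the product end of the path. The step has a reaction energy of -14.1 kcal/mol between the minima at the two ends of the path, in electronic energy at B3LYP-D3(BJ)/def2-SVP in the gas phase.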